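`CC[C@@:3]1(c2ccco2)[CH2:5][C:6](=O)[O:8]1>>CC[C:3](c1ccco1)=[CH2:5].O=[C:6]=[O:8]`

`CC[C@@:3]1(C2CC2)[CH2:5][C:6](=O)[O:8]1>>CC[C:3](C1CC1)=[CH2:5].O=[C:6]=[O:8]`

The two reactions drawn here belong to one class: read from left to right, each is a loss of carbon dioxide from a beta-lactone ([2+2] cycloreversion to an alkene).

The single change between the two structures is the group on C3: a furan ring, joined through the carbon next to its ring oxygen, in the 2-furyl member, and a cyclopropane ring in the cyclopropyl member. Each reactant is built on a four-membered ring of three carbons and one oxygen. Going round that ring, C3 is bonded to C5, a methylene; C5 to C6, the carbonyl carbon; C6 to O8; and O8 back to C3. C3 also bears an ethyl group, present in both members. In both reactions C5-C6 breaks and C3-O8 breaks, C3-C5 rises to a double bond, and O8-C6 rises to a double bond. The changed group sits directly on C3, an atom that loses a bond in the reaction, and its own bond to C3 stays as drawn. Each reaction gives two products. One is carbon dioxide, made up of C6, O8 and the carbonyl oxygen. The other is an alkene with C5 as its terminal methylene and with the ethyl group and the changed group on C3.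

Gaps of 1.0 kcal/mol or less are left uncalled; for either member a barrier is the height above the reactant at its lowest located minimum; both kinds of energy rest on the geometries computed at B3LYP-D3(BJ)/def2-SVP, and the harmonic frequencies are computed there too; the barriers are given at B3LYP-D3(BJ)/def2-SVP, in the gas phase, all of them; 298.15 K and 1 atm, ideal gas, are the conditions of the free energies. In electronic energy the barrier is 25.3 kcal/mol for the 2-furyl member and 31.4 kcal/mol for the cyclopropyl member; the gap is 6.1 kcal/mol, and the lower barrier is the 2-furyl member's. In free energy the calculation gives 22.9 kcal/mol for the 2-furyl member and 28.1 kcal/mol for the cyclopropyl member: the 2-furyl member has the lower barrier, by 5.2 kcal/mol. Going from electronic energy to free energy, the barrier of the 2-furyl member moves by -2.4 kcal/mol, that of the cyclopropyl member by -3.3 kcal/mol; the gap, the cyclopropyl member's barrier less the 2-furyl member's, goes from +6.1 kcal/mol to +5.2 kcal/mol: a move of 0.9 kcal/mol. Across 196 counted pairs of 106 reactions in this class, a gap moves by 0.3 kcal/mol in the median where a barrier moves by 3.1 kcal/mol (sizes alone), and by 0.7 kcal/mol or less in eight pairs of ten; among the 151 pairs with a called gap in electronic energy the order is the same in free energy for 142, the other way round for none and too close to call for 9; the count takes in this pair too. As for a further pair of this class, the gap in free energy is estimated as the gap in electronic energy, plus or minus 0.7 kcal/mol in eight cases of ten; against a gap's 0.3 kcal/mol, a barrier's own median move is 3.1 kcal/mol: twice as much or more; the 0.7 kcal/mol comes from the spread of the gaps' moves and says nothing of the error of the harmonic treatment. For this pair the gap's move is 0.9 kcal/mol: beyond the 0.7 kcal/mol that covers eight cases of ten; the pair's order holds: the 2-furyl member has the lower barrier in electronic energy and in free energy.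

How often such an estimate holds was counted on some computed cases of the class; for further cases it may hold less often.

On the same geometries the more reliable ωB97M-V/def2-TZVP gives electronic barriers of 33.3 kcal/mol for the 2-furyl member and 35.6 kcal/mol for the cyclopropyl member.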